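Which groups sit on the reacting atoms of `Fc1cccc(CC[S@@H+:4][SiH2-:3])c1>>Fc1cccc(CC[S:4][SiH3:3])c1`? S4 carries a formal positive charge and three different substituents: H4, Si3 and a two-carbon chain. With these three, S4 is drawn as a stereocentre. Si3 carries a formal negative charge and, besides S4, two hydrogens of its own. The two opposite formal charges stand on neighbouring atoms, and H4 is the one hydrogen on sulfur.

As drawn, from left to right, this step is a shift of a hydrogen from sulfur to silicon in the Lewis adduct of a silylene with a single thiol molecule, the second half of the insertion into the S-H bond, computed in the gas phase.

What lies beyond the reacting atoms? The methylene group on S4 is joined to a second methylene group, which is bonded to a benzene ring. That ring bears a fluorine atom meta to the chain.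

Which bonds change? S4-H4 breaks and Si3-H4 forms. H4 and Si3 are both attached to S4 in the reactant, so the atom that takes up H4 is a direct neighbour of the atom that gives it up.

What is new in the product `Fc1cccc(CC[S:4][SiH3:3])c1`? Si3 now bears three hydrogens, one of them the former H4, and S4 bears Si3 and the chain alone. Both formal charges are gone, and the molecule is a neutral silyl sulfide.

Harmonic frequencies, geometries and energies all come from B3LYP-D3(BJ)/def2-SVP; an ideal gas, 1 atm, 298.15 K; both barriers are heights above the reactant at its lowest located minimum; throughout this class one molecule passes through the saddle point. The Gibbs free energy of activation is the electronic barrier plus the changes in zero-point energy and thermal enthalpy, plus the entropy term, which is minus the temperature times the change in entropy. This step's barrier is 15.7 kcal/mol in electronic energy and 14.5 kcal/mol in free energy: a correction of -1.2 kcal/mol. The class is counted over 141 steps: their median correction is -2.2 kcal/mol, and four in five of them fall between -2.8 kcal/mol and -1.7 kcal/mol; the step told here lies over that range. With 2.2 kcal/mol taken off, the electronic barrier met the barrier in free energy within 0.6 kcal/mol in at least four of five counted steps; the same serves for a further step of the class. Here: 15.7 kcal/mol less 2.2 kcal/mol leaves 13.5 kcal/mol, against 14.5 kcal/mol computed: 1.0 kcal/mol apart, outside the margin.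

How often such an estimate holds was counted on some computed cases of the class; for further cases it may hold less often.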